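`C[C:8]1=[C:4](c2cccc([N+](=O)[O-])c2)[CH2:10][CH:9]=[CH:6][CH2:1]1`

A methyl group on C8 and a meta-nitrophenyl group on the neighbouring C4 flank a ring double bond in the reactant of `C[C:8]1=[C:4](c2cccc([N+](=O)[O-])c2)[CH2:10][CH:9]=[CH:6][CH2:1]1>>C[c:8]1[c:4](-c2cccc([N+](=O)[O-])c2)[cH:10][cH:9][cH:6][cH:1]1.[H][H]`. The step drawn here, read from left to right, is a loss of dihydrogen from a cyclohexa-1,4-diene to an arene. The reactant has a six-membered carbon ring with two ring double bonds, C4-C8 and C6-C9, and two ring methylene groups, at C10 and C1. C10 stands between C4, the carbon with the aryl group, and C9. C1 stands between C8, the carbon with the methyl group, and C6. C10 and C1 lie opposite each other in the ring, with one double bond between them on each side. C9 and C6 each carry one hydrogen and no other substituent. Of the two hydrogens on C10, H10 is the one that leaves; of the two on C1, it is H1. The C10-H10 and C1-H1 bonds break, and the one new bond of the step, H10-H1, forms between these two hydrogens. No ring bond breaks or forms, and the methyl and aryl groups stay on C8 and C4. Within the ring, C10-C4, C10-C9, C8-C1 and C1-C6 gain double-bond character, while C4-C8 and C6-C9, drawn as double bonds in the reactant, become bonds of the new arene. What is new in `C[c:8]1[cH:1][cH:6][cH:9][cH:10][c:4]1-c1cccc([N+](=O)[O-])c1` is the benzene ring, which forms a biaryl with the nitrophenyl ring, and C10 and C1 now bear one hydrogen each; the other product is `[H][H]`. Counted from the reactant at its lowest located minimum: electronic energies, gas phase, geometries from B3LYP-D3(BJ)/def2-SVP throughout. At B3LYP/def2-SVP this step's barrier is 47.6 kcal/mol, at B3LYP-D3(BJ)/def2-SVP 45.3 kcal/mol: a move by -2.3 kcal/mol. Over 73 steps of the class, computed alike, that change has a median of -2.3 kcal/mol; its middle eight tenths run from -2.5 kcal/mol to -1.8 kcal/mol: this step lies inside that span. Add the class's median to a barrier at B3LYP/def2-SVP: in eight of ten or more of these steps the sum lay within 0.5 kcal/mol of the barrier at B3LYP-D3(BJ)/def2-SVP; on a next step of the class allow for as much. For this step the sum is 45.3 kcal/mol and the barrier at B3LYP-D3(BJ)/def2-SVP 45.3 kcal/mol: 0.0 kcal/mol apart, within the allowance; without the median added the miss is 2.3 kcal/mol; this step is itself among the 73 steps counted.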